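`C1CC([CH2:3]/[CH:6]=[CH:7]\[CH:10]=[CH:1]/[CH:11]=[CH2:5])C1>>C1CC(/[CH:3]=[CH:6]/[CH:7]=[CH:10]\[CH:1]=[CH:11]/[CH3:5])C1`

`FC(F)(F)O[CH2:3]/[CH:6]=[CH:7]\[CH:10]=[CH:1]/[CH:11]=[CH2:5]>>FC(F)(F)O/[CH:3]=[CH:6]/[CH:7]=[CH:10]\[CH:1]=[CH:11]/[CH3:5]`

One class holds both reactions shown: taken from left to right as drawn, either one is a [1,7]-sigmatropic hydrogen shift.

The single change between the two structures is the group on C3: the cyclobutyl member carries a four-membered carbon ring there, joined through one ring carbon, and the trifluoromethoxy member carries an oxygen that bears a carbon with three fluorines. The left-hand side of each reaction is an open chain of seven carbons, running C3, C6, C7, C10, C1, C11, C5, with H3 on C3 and a methylene end at C5. The right-hand side is an isomer of that molecule with a methyl end at C5. The same bonds change in both members. The right-hand side has the H3-C5 bond, which is absent on the left-hand side, and the H3-C3 bond is gone. C3-C6, C7-C10 and C1-C11 each rise to a double bond, while C6-C7, C10-C1 and C11-C5 each drop to a single bond. On the left-hand side the group is bonded directly to C3, a saturated carbon and an atom whose bonds change. On the right-hand side it is bonded directly to the same atom, now a doubly bonded carbon at the end of the triene opposite C5.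

The same structures, optimised at B3LYP-D3(BJ)/def2-SVP, are used for both kinds of energy, and the harmonic frequencies come from that level; either member's reaction energy is a difference between the reactant and the product, each at its lowest located minimum: right-hand side less left-hand side; the four reaction energies are computed at B3LYP-D3(BJ)/def2-SVP for the gas phase; reaction energies are ranked with their signs, the more negative being the lower, and not ranked at 1.0 kcal/mol or less apart; free energy is meant at 298.15 K, with each molecule as an ideal gas at 1 atm.

The cyclobutyl member's reaction energy in electronic energy amounts to -3.4 kcal/mol, the trifluoromethoxy member's to -4.0 kcal/mol; the two differ by 0.6 kcal/mol: too close to call.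

The reaction energies in free energy are -4.0 kcal/mol (the cyclobutyl member) and -5.3 kcal/mol (the trifluoromethoxy member); the trifluoromethoxy member's reaction energy is the lower of the two, by 1.3 kcal/mol.

The trifluoromethoxy member's reaction energy less the cyclobutyl member's equals the energy of an exchange on paper, in which the trifluoromethoxy member's reaction runs forwards and the cyclobutyl member's backwards.

From electronic energy to free energy, -0.6 kcal/mol is the shift of the cyclobutyl member's reaction energy and -1.3 kcal/mol that of the trifluoromethoxy member's; that takes the difference from -0.6 kcal/mol to -1.3 kcal/mol: a change of 0.7 kcal/mol.

For this class the count runs over 140 pairs, which draw on 63 reactions: a reaction energy shifts by 0.3 kcal/mol in the median, a difference by 0.5 kcal/mol (sizes only); eight in ten differences change by 0.8 kcal/mol at most; for the 90 pairs that can be ranked in electronic energy, the ranking in free energy is the same in 80, reversed in none and too close to call in 10; this pair is one of the pairs counted for the class.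

In the case of one more pair from this class, the difference in free energy can be put equal to the one in electronic energy, a rule that is off by 0.8 kcal/mol or less eight times out of ten; in 80 of the 90 ranked pairs the lower member stays the same; single reaction energies are shifted no more than differences in this class: 0.3 kcal/mol against 0.5 kcal/mol in the median; whether the harmonic treatment is right in itself, these counts do not say.

The rule, applied to this pair, misses by 0.7 kcal/mol, within the 0.8 kcal/mol allowed; the call is too close in electronic energy; in free energy the lower reaction energy belongs to the trifluoromethoxy member.

How often such an estimate holds was counted on some computed cases of the class; for further cases it may hold less often.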